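`C[CH:3]=[N+:9]=[N-:7].CC(=O)[C:2](C)=[CH2:5]`

I read the drawing before I look at any computed number. On the diazo partner, C3 carries a methyl group and one hydrogen. It is joined to N9, which carries the formal positive charge and is joined in turn to the terminal N7 with the formal negative charge. The alkene has two different ends. C5 is a bare methylene end with two hydrogens, while C2 carries a methyl group and an acetyl group, which leaves C2 with no hydrogen at all. The reaction as drawn is `C[CH:3]=[N+:9]=[N-:7].CC(=O)[C:2](C)=[CH2:5]>>CC(=O)[C@@:2]1(C)[N:7]=[N:9][C@@H:3](C)[CH2:5]1`. As drawn, from left to right, this step is a 1,3-dipolar cycloaddition of a diazo compound to an alkene.

Reading across the arrow, two bonds form: C3-C5 joins the diazo carbon to the methylene end, and N7-C2 joins the terminal nitrogen to the carbon with the methyl and acetyl groups. The drawn product is a five-membered ring of C2, N7, N9, C3 and C5, with no formal charges left. C3-N9 drops to a single bond, and C5-C2 drops to a single bond. In the ring, C2 is bonded to N7, C5, the methyl group and the acetyl group, and C3 is bonded to N9, C5, its methyl group and its hydrogen.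

The setting, unless another is named: electronic energy, B3LYP-D3(BJ)/def2-SVP, the gas phase, with a barrier measured from the complex of the two partners. The bond orders are of Wiberg's kind, in the IAO basis and the charges are IAO charges. The atoms to watch on the way up are C3, C5, N7 and C2. 26% into the stretch of the path in which the bonds change, the electronic energy at B3LYP-D3(BJ)/def2-SVP in the gas phase stands at 9.4 kcal/mol above the complex of the two partners; C3-C5 is 2.26 Å long (bond order 0.29), N7-C2 is 2.54 Å long (0.14).

Where does the transition state lie? The transition state comes at 32% of the stretch of the path in which the bonds change. What do C3-C5 and N7-C2 look like there? 32% into the stretch of the path in which the bonds change, the electronic energy at B3LYP-D3(BJ)/def2-SVP in the gas phase stands at 9.8 kcal/mol above the complex of the two partners; C3-C5 is 2.17 Å long (bond order 0.38), N7-C2 is 2.49 Å long (0.18). In the transition state the reacting atoms form a ring of five atoms, and the carbonyl group on C2 is s-cis, with its oxygen on the same side of its bond to C2 as the double bond C5-C2.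

How high is the top of that climb? The calculation gives a barrier of 9.8 kcal/mol above the complex of the two partners, in electronic energy at B3LYP-D3(BJ)/def2-SVP in the gas phase. Beside it stands a barrier of 11.8 kcal/mol above the complex of the two partners, in electronic energy at ωB97M-V/def2-TZVP//B3LYP-D3(BJ)/def2-SVP in the gas phase.

Is this an early or a late transition state? Early or late is judged here by the bond orders: on average the two forming bonds have come 28% of their way at the transition state (early under 40%, late over 60%), which makes it early; the place on the way, in per cent of the stretch, is a second measure. The path runs in one stage.

On the product side of the top, look again at C3-C5 and N7-C2. 97% into the stretch of the path in which the bonds change, the electronic energy at B3LYP-D3(BJ)/def2-SVP in the gas phase stands at 23.8 kcal/mol below the complex of the two partners; C3-C5 is 1.56 Å long (bond order 0.97), N7-C2 is 1.67 Å long (0.82). At 97% of that stretch the path is not yet at its end: the energy there lies 4.2 kcal/mol above the minimum at the product end of the path. The whole step comes out with a reaction energy of -28.0 kcal/mol between the minima at the two ends of the path, in electronic energy at B3LYP-D3(BJ)/def2-SVP in the gas phase. On the same geometries the more reliable ωB97M-V/def2-TZVP gives this step a reaction energy of -36.2 kcal/mol.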